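`C[C:3](=O)[O:5]/[C:6](C)=[CH:9]\[C:2](C)=[N:7]\c1ccco1`

N7-C3 forms. O5-C3 breaks. Both changes belong to this reaction: `C[C:3](=O)[O:5]/[C:6](C)=[CH:9]\[C:2](C)=[N:7]\c1ccco1>>C[C:3](=O)[N:7](c1ccco1)/[C:2](C)=[CH:9]\[C:6](C)=[O:5]`. As drawn, from left to right, this step is a 1,5-shift of an acyl group from oxygen to nitrogen.

The reactant holds an open chain of five atoms, O5, C6, C9, C2 and N7, with an oxygen at one end and a nitrogen at the other. At the oxygen end, O5 carries an acetyl group through C3, which bears a methyl group and a carbonyl oxygen. O5 is also joined to C6, so this end of the chain is an enol acetate. C6 bears a methyl group of its own and is double-bonded to C9, a carbon with one hydrogen. Across that double bond, O5 and C2 stand on the same side as drawn. C2 bears a further methyl group and is double-bonded to N7, so the nitrogen end is an imine. N7 carries a furyl group, attached through the ring carbon next to the ring oxygen. The five-membered furan ring takes no part in the bonds that change.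

Four further bonds change as the acetyl group passes from O5 to N7. N7-C2 drops to a single bond, C2-C9 rises to a double bond, C9-C6 drops to a single bond, and C6-O5 rises to a double bond. In the product, N7 bears the acetyl group, the furyl group and C2, which makes it an amide nitrogen. O5 is now the carbonyl oxygen of a ketone at C6, and N7 and C6 stand on the same side of the new double bond between C2 and C9.

Both barriers count from the reactant at its lowest located minimum, at B3LYP-D3(BJ)/def2-SVP, with geometries and harmonic frequencies of that level, as an ideal gas at 298.15 K and 1 atm; in this class one molecule passes through the saddle point. From electronic to Gibbs free energy a barrier adds three changes: zero-point energy, thermal enthalpy, and entropy times minus the temperature. 10.4 kcal/mol in electronic energy, 11.5 kcal/mol in free energy: a correction of +1.1 kcal/mol. The entropy term alone comes to +2.1 kcal/mol: a single molecule keeps its translation and nearly all its rotation on the way to the saddle point. In the 96 reactions counted for this class the median correction is +2.0 kcal/mol, four in five from +1.2 kcal/mol to +2.5 kcal/mol; here it lies under that range. What to try on a further reaction of the class: add 2.0 kcal/mol, allow a margin of 0.8 kcal/mol; at least four cases in five stayed inside that. 10.4 kcal/mol plus 2.0 kcal/mol makes 12.4 kcal/mol; computed: 11.5 kcal/mol; the gap, 0.9 kcal/mol, lies outside the margin.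

How often such an estimate holds was counted on some computed cases of the class; for further cases it may hold less often.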